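What barrier and what transition state belong to the step `C[C:6]#[N+:2][N-:3]c1ccccc1.C[Se][CH:5]=[CH2:1]>>C[Se][C@@H:5]1[N:3](c2ccccc2)[N:2]=[C:6](C)[CH2:1]1`? The forecaster could see the structures, the bonds that change, the level, the medium and what was asked; it could see no number of the calculation.

The step drawn here, read from left to right, is a 1,3-dipolar cycloaddition of a nitrile imine to an alkene. Partner A is `C[C:6]#[N+:2][N-:3]c1ccccc1`, which bears N2, N3 and C6, and partner B is `[CH2:1]=[CH:5][Se]C`, which bears C1 and C5. In partner A a methyl group sits on C6 and a phenyl group sits on N3, with N2 between them. N2 carries the formal positive charge and N3 the formal negative one. In partner B a methylselanyl group sits on C5, and C1 is the methylene end of the double bond. Two bonds form, C6-C1 and N3-C5, and C1-C5 drops to a single bond while C6-N2 drops from a triple to a double bond. The product holds a five-membered ring made of C5, N3, N2, C6 and C1, with the selenium group on C5, the phenyl group on N3 and the methyl group on C6.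

The forecaster reasoned that the methylselanyl group would raise the filled orbital of the alkene and gather its coefficient on C1. It reasoned that C6 would be the electrophilic end of the dipole, so the strongest overlap should pair C6 with C1. The forecaster expected C6-C1 to be the more advanced bond. N3-C5 should stay clearly longer, since it joins the carbon bearing selenium to the nitrogen bearing the phenyl group. The forecaster judged the dipole to be reactive and the alkene to be electron-rich. It assumed that entropy had mostly been paid on forming the complex of the two partners. The forecaster inferred from these points a barrier counted from that complex. The forecaster reasoned that the step would be strongly exergonic, and it expected an early transition state with both forming bonds still long.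

Now to the energies. Here the level is ωB97M-V/def2-TZVP//B3LYP-D3(BJ)/def2-SVP in the gas phase, energies are told in free energy (low modes after Grimme, 1 M) and a barrier is measured from the complex of the two partners, save where something else is named. The step as a whole comes with a -58.1 kcal/mol reaction energy between the minima at the two ends of the path, in free energy (low modes after Grimme, 1 M) at ωB97M-V/def2-TZVP//B3LYP-D3(BJ)/def2-SVP in the gas phase. For the climb the calculation gives an 11.9 kcal/mol barrier above the complex of the two partners, in free energy (low modes after Grimme, 1 M) at ωB97M-V/def2-TZVP//B3LYP-D3(BJ)/def2-SVP in the gas phase. The blind forecast of 16.0 kcal/mol for the barrier in free energy (low modes after Grimme, 1 M) above the complex of the two partners at ωB97M-V/def2-TZVP//B3LYP-D3(BJ)/def2-SVP in the gas phase was 4.1 kcal/mol too high.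

The next question is the geometry of the saddle point, a true one with a single imaginary frequency of 328i cm-1. Set against a C6-C1 distance of 1.51 Å at the product end of the path, the calculation has a C6-C1 distance of 2.26 Å at the transition state. The forecast of 2.20 Å for C6-C1 was 0.06 Å too short, which counts as a hit. The bond at the nitrogen end pairs an N3-C5 distance of 1.45 Å at the product end of the path with an N3-C5 distance of 2.68 Å at the transition state. The forecast of 2.55 Å for N3-C5 was 0.13 Å too short, which counts as a hit.

The last question is how far the bonds have come. Bond orders are Wiberg bond orders in the IAO basis and charges are IAO charges, at B3LYP-D3(BJ)/def2-SVP. The bond order of C6-C1 at the transition state, 0.26, is larger than that of N3-C5, 0.14. Within the partners the optimised structure has a C6-N2 bond order of 2.12 at the transition state, a C1-C5 bond order of 1.66 and an N2-N3 bond order of 1.36. Between the partners the charge divides as a net charge of -0.01 e on partner A at the transition state and a net charge of 0.01 e on partner B at the transition state. Along the path the bonds change in one stage. In the motion across the saddle, C6-C1 makes up 81% of the stretching of the two forming bonds in the imaginary mode, and N3-C5 makes up 19% of the stretching of the two forming bonds in the imaginary mode. The path has a synchronicity of 0.68 at the transition state. C6-C1 has covered 26% of the way to its product bond order at the transition state, and N3-C5 has covered 13% of the way to its product bond order. On average the two forming bonds stand at 20% of their change in bond order. The blind forecast that the transition state would be early holds: this is an early transition state.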